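`CO[B:9](OC)[C@H:5]1[CH:7]=[CH:8][CH:2]=[C:4]1c1ccncc1>>CO[B:9](OC)[C:4]1(c2ccncc2)[CH:5]=[CH:7][CH:8]=[CH:2]1`

`CO[B:9](OC)[C@H:5]1[CH:7]=[CH:8][CH:2]=[C:4]1Cl>>CO[B:9](OC)[C:4]1(Cl)[CH:5]=[CH:7][CH:8]=[CH:2]1`

One class holds both reactions shown: taken from left to right as drawn, either one is a [1,5]-sigmatropic shift of a boryl group around a cyclopentadiene ring.

Same in both the 4-pyridyl member and the chloro member: a five-membered carbon ring, its atoms running C5, C7, C8, C2, C4 and back to C5, and a boron atom, B9, that carries two methoxy groups. On the left-hand side of each reaction stands a cyclopentadiene with B9 on C5, the one ring carbon with no ring double bond; C5 also has a hydrogen. On the right-hand side stands a cyclopentadiene with B9 on C4, which is now the ring carbon with no ring double bond.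

Bonds, told once for both reactions: B9-C4 forms and B9-C5 breaks. In the ring, C5-C7 rises to a double bond, and so does C2-C8. C4-C2 drops to a single bond, and so does C8-C7.

The one changed group is on C4. The 4-pyridyl member has a six-membered pyridine ring there, bonded through the carbon opposite its nitrogen; the chloro member has a chlorine atom. That places the group directly on an atom whose bonds change, on both sides. On the left-hand side, C4 holds the group and is the ring neighbour of C5, the carbon holding boron. On the right-hand side, C4 holds the group and B9 both.

Both reaction energies are defined alike: the difference between the reactant and the product, each at its lowest located minimum, with the left-hand side subtracted; two reaction energies within 1.0 kcal/mol of each other are too close to call; otherwise the more negative one is named as the lower; gas phase and electronic energy are common to the four reaction energies; the four numbers rest on the structures optimised at B3LYP-D3(BJ)/def2-SVP.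

Taken at B3LYP-D3(BJ)/def2-SVP, the reaction energy is 11.2 kcal/mol in the 4-pyridyl member's case and 4.5 kcal/mol in the chloro member's: a difference of 6.7 kcal/mol, and the chloro member lies lower.

At B3LYP-D3(BJ)/def2-TZVP the 4-pyridyl member shows a reaction energy of 10.6 kcal/mol, the chloro member one of 4.5 kcal/mol; the two differ by 6.1 kcal/mol, with the chloro member the lower.

The difference, the chloro member's reaction energy less the 4-pyridyl member's, is what a formal exchange would cost or give: the chloro member's reaction forwards together with the 4-pyridyl member's backwards.

The 4-pyridyl member's reaction energy shifts by -0.6 kcal/mol between B3LYP-D3(BJ)/def2-SVP and B3LYP-D3(BJ)/def2-TZVP; the chloro member's shifts by 0.0 kcal/mol: the difference goes from -6.7 kcal/mol to -6.1 kcal/mol, a change of 0.6 kcal/mol.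

Within the class (71 counted pairs from 53 reactions), signs aside, the median is 0.3 kcal/mol for a reaction energy's shift and 0.2 kcal/mol for a difference's change, and 0.6 kcal/mol bounds the change in eight pairs out of ten; a lower member is named at B3LYP-D3(BJ)/def2-SVP in 49 pairs; at B3LYP-D3(BJ)/def2-TZVP that member stays lower in 46, gives way in none, and the call is too close in 3; this pair was itself counted.

Looking ahead to the next pair of this class, the difference at B3LYP-D3(BJ)/def2-TZVP can be put equal to the one at B3LYP-D3(BJ)/def2-SVP, a rule that is off by 0.6 kcal/mol or less eight times out of ten; the lower member stays the lower in 46 of 49 pairs that can be ranked; the 0.2 kcal/mol of a difference compares with 0.3 kcal/mol for a reaction energy on its own: larger, though not double; agreement between the two settings is counted; the accuracy of either level is a separate matter.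

This pair's own difference changes by 0.6 kcal/mol between the two settings, within the rule's 0.6 kcal/mol; at B3LYP-D3(BJ)/def2-SVP as at B3LYP-D3(BJ)/def2-TZVP, the lower reaction energy belongs to the chloro member.

How often such an estimate holds was counted on some computed cases of the class; for further cases it may hold less often.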